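The question is how high the barrier of the step `C1CN(CCN1C)c1n[c:8]([Cl:4])nc(C(C)(C)C)c1.c1ccc[n-:2]1>>c1c(N2CCN(C)CC2)n[c:8](nc1C(C)(C)C)-[n:2]1cccc1.[Cl-:4]` stands and how long C8-N2 and C8-Cl4 are at its transition state. The first thought of the forecaster was that C8 should be activated because both flanking ring nitrogens could take up negative charge. The drawn substrate has C8 between two ring nitrogens, with Cl4 on it; a piperazine ring and a tert-butyl group stand on two other ring carbons. Against that activation, the forecaster reasoned that the piperazinyl amino group would push electron density into the ring, and that the tert-butyl group would add a weak donation. The ring should then be less electrophilic than a bare chloropyrimidine. The forecaster judged that pyrrolide would be a delocalized, fairly soft anion, and that chloride would be a good leaving group. The forecaster expected the deactivated ring and the stabilized nucleophile to raise the barrier, while the anionic activation in the gas phase and the good leaving group should keep it low. The forecaster expected C8-N2 to be clearly longer than its final length at the saddle point, and it expected C8-Cl4 to be stretched from its length in the reactant.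

As drawn, the step is an attack by an anion at a halogen-bearing aromatic carbon. The neural network potential OrbMol v2 yielded energies and coordinates. Numbers mean gas-phase electronic energy, counted from the complex of both partners.

The step has a 22.6 kcal/mol barrier. The blind guess of 13.0 kcal/mol for the barrier came out 9.6 kcal/mol too low. For the step as a whole the computation returns a reaction energy that comes to -39.3 kcal/mol between the two end minima, with the products together as one complex. Just one starting arrangement and conformer of the partners was followed.

Now the two changing bonds. GFN2-xTB yielded both the charges and the Wiberg bond orders. The transition state shows a C8-N2 bond order of 0.32 in the transition structure and a C8-Cl4 bond order of 0.91. Turning to the new bond, the optimised structures give a C8-N2 separation of 1.42 Å at the product end and C8-N2 measuring 2.11 Å in the transition state. The forecast of 1.85 Å for C8-N2 proved 0.26 Å too short. For the bond to chlorine, the computed geometries have C8-Cl4 measuring 1.76 Å at the path's start and C8-Cl4 measuring 1.77 Å at the saddle point. The guess of 2.02 Å for C8-Cl4 came out 0.25 Å too long. The potential stands in for ωB97M-V/def2-TZVPD. To match DFT on like steps, the energy of the saddle point was lowered by three tenths of a kcal/mol.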